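`N[CH2:6][N:3](O)[CH:9](N)[NH2:8]`

I start with what is drawn. N3 carries a hydroxy group and two carbons, C6 and C9. C6 is a methylene carbon with a free amino group. C9 bears two amino groups, and one of those is N8. The reaction as drawn: `N[CH2:6][N:3](O)[CH:9](N)[NH2:8]>>N/[CH:9]=[N:3]/O.N[CH2:6][NH2:8]`.

I read the changes off that line. C6-N8 forms. C6-N3 breaks. C9-N8 breaks. C9-N3 rises to a double bond. So N8 moves from C9 to C6, and C6 leaves with two amino groups on it. N3 stays on C9, and that piece keeps its hydroxy group and one amino group. The reacting atoms C6, N3, C9 and N8 make a ring of four atoms at the transition state. That is my map of the step.

What should one look for? From these structures one would expect C6-N3 to stretch first. The forecaster reasoned that the amino group on C6 should stabilise a positive charge growing there as N3 departs. It reasoned that N8 would then bond to C6. The forecaster argued that C9-N8 would go only once N3 was partly free. It pictured a descent with a second, distinct stage in which C9-N8 would finally break. The forecaster reasoned that the heavy reorganisation would fall partly before the saddle and partly beyond it, so the transition state should sit in the middle of the path. The forecaster reasoned that the amino and hydroxy groups should lower the barrier of this four-centre substitution.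

Now I go to the calculation. What follows is electronic energy at B3LYP-D3(BJ)/def2-SVP in the gas phase wherever nothing else is named, with each barrier counted from the minimum at the reactant end of the path. Bond orders are Wiberg bond orders in the IAO basis.

I watch C6-N3 on the climb: 25% into the stretch of the path in which the bonds change, the electronic energy at B3LYP-D3(BJ)/def2-SVP in the gas phase stands at 50.7 kcal/mol above the minimum at the reactant end of the path; C6-N8 is 2.68 Å long (bond order 0.05), C6-N3 is 2.31 Å long (0.55), C9-N8 is 1.48 Å long (0.95).

Where does the transition state lie? The transition state lies at 50% of the stretch of the path in which the bonds change.

How high is it? The calculation gives a barrier of 70.8 kcal/mol in electronic energy above the minimum at the reactant end of the path at ωB97M-V/def2-TZVP//B3LYP-D3(BJ)/def2-SVP in the gas phase. Beside it stands a barrier of 65.0 kcal/mol in electronic energy above the minimum at the reactant end of the path at B3LYP-D3(BJ)/def2-SVP in the gas phase. The blind forecast of 38.0 kcal/mol for the barrier in electronic energy above the minimum at the reactant end of the path at B3LYP-D3(BJ)/def2-SVP in the gas phase was 27.0 kcal/mol too low.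

Next I compare the bonds at the saddle. C6-N3 is further along than C6-N8 at the transition state, and at the transition state, C9-N8 is less advanced than C6-N3. As for its place by bond order, the blind forecast that the transition state would be central does not hold: the three forming and breaking bonds have made 36% of their change in bond order at the transition state, on average: by that measure (under 40% early, over 60% late) it is early; where it lies on the way, in per cent of the stretch, is another measure.

Do C6-N3 and C6-N8 change together or one after the other? Along the path C6-N3 changes before C6-N8. I want each bond's midpoint too. C6-N3 is half changed at 31% of the stretch of the path in which the bonds change, and C6-N8 is half changed at 66% of that stretch. C9-N8 is half changed at 78% of that stretch. The sequence, with C9-N8 in view: the blind forecast that C6-N3 would change before C9-N8 along the path holds: along the path C9-N8 lags behind C6-N3.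

And the shape of the whole path? The forecast that the path would run in two stages does not hold: the path runs in one stage.

I come back to C9-N8 once more: 99% into the stretch of the path in which the bonds change, the electronic energy at B3LYP-D3(BJ)/def2-SVP in the gas phase stands at 17.8 kcal/mol above the minimum at the reactant end of the path; C6-N8 is 1.48 Å long (bond order 0.96), C6-N3 is 2.83 Å long (0.01), C9-N8 is 2.25 Å long (0.12).

The point at 99% of that stretch is not the path's end: its energy stands 16.4 kcal/mol above the minimum at the product end of the path. The calculation arrives at a reaction energy in electronic energy between the minima at the two ends of the path at B3LYP-D3(BJ)/def2-SVP in the gas phase that comes to 1.4 kcal/mol.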